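How do I read this reaction along its path, starting from nothing but the structures?

Start with the drawing, and read the groups off it: `C/[N+:3]([CH2-:8])=[CH:7]/[C:2](C)=O.C1CC1[C:1]#[CH:4]>>C[N:3]1[CH2:8][CH:4]=[C:1](C2CC2)[C@@H:7]1[C:2](C)=O`. Look at `[CH2-:8]/[N+:3](C)=[CH:7]\[C:2](C)=O` on the left. Its nitrogen N3 bears the formal positive charge and carries a methyl group. N3 is joined to the methylene end C8, which bears the formal negative charge, and by a double bond to C7. C7 holds one hydrogen and an acetyl group, whose carbonyl carbon is C2. So C7 and C8 both sit next to the charged nitrogen, and the carbonyl group stands beside C7 alone. Now look at `[CH:4]#[C:1]C1CC1`. Its triple bond joins C1 and C4. C4 is the terminal carbon with its hydrogen, and C1 carries the cyclopropyl group.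

As drawn, from left to right, this step is a 1,3-dipolar cycloaddition of an azomethine ylide to an alkyne.

Compare the two sides of the drawing. C7-C1 forms and C8-C4 forms, and these two new bonds close a ring through N3. In that ring N3-C7 has dropped to a single bond and C1-C4 is drawn as a double bond, with the cyclopropyl group on C1 and the acetyl group on C7. N3 keeps its methyl group, and neither N3 nor C8 carries a formal charge on the right.

The atoms to watch are C7, C1, C8 and C4. Two conventions apply from here on: the level is B3LYP-D3(BJ)/def2-SVP in the gas phase, the energies are given in electronic energy and a barrier is counted from the complex of the two partners, unless something else is named. For the bonds, the bond orders are of Wiberg's kind, in the IAO basis.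

With those in hand, take the path from the reactant end. Where does the transition state lie? The transition state is reached at 30% of the stretch of the path in which the bonds change. Read C7-C1 and C8-C4 at that place: 30% of the way along the stretch of the path in which the bonds change, the electronic energy at B3LYP-D3(BJ)/def2-SVP in the gas phase lies 10.0 kcal/mol above the complex of the two partners; C7-C1 measures 2.62 Å (bond order 0.17), C8-C4 measures 2.23 Å (0.31).

How high is this barrier? The calculation gives a barrier of 10.0 kcal/mol above the complex of the two partners, in electronic energy at B3LYP-D3(BJ)/def2-SVP in the gas phase, and beside it stands a barrier of 12.4 kcal/mol above the complex of the two partners, in electronic energy at ωB97M-V/def2-TZVP//B3LYP-D3(BJ)/def2-SVP in the gas phase.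

How much of their change have the two forming bonds made at the transition state? At the transition state the two forming bonds stand, on average, at 24% of their change in bond order; under 40% counts as early and over 60% as late, so it is early; the per cent of the stretch measures something else, the place on the way. The path runs in one stage.

Now turn again to C7-C1 and C8-C4: 75% of the way along the stretch of the path in which the bonds change, the electronic energy at B3LYP-D3(BJ)/def2-SVP in the gas phase lies 22.6 kcal/mol below the complex of the two partners; C7-C1 measures 2.06 Å (bond order 0.65), C8-C4 measures 1.58 Å (0.95). From the point at 75% of that stretch the energy has 35.0 kcal/mol yet to fall to the minimum at the product end of the path. The step as a whole has a reaction energy of -57.6 kcal/mol between the minima at the two ends of the path, in electronic energy at B3LYP-D3(BJ)/def2-SVP in the gas phase.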